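The forecaster had the drawn structures and the bonds that change, and it had no energy and no distance from any calculation. What it saw was this reaction: `C[C@H]1[C@@H](C[C@H]2C[C@@H]1C2(C)C)NCc1scc[c:2]1[CH:9]=[CH2:1].C[CH:4]C>>[c:2]1([CH:9][CH2:1][CH:4](C)C)c(scc1)CN[C@@H]1C[C@H]2C[C@@H]([C@H]1C)C2(C)C`. The drawing shows an addition of a carbon radical to the unsubstituted end of a vinyl arene. C1 is the methylene end of the vinyl group and C9 is its inner carbon, which is joined to ring carbon C2 of the thiophene. C4 is the radical carbon of the isopropyl radical. C1-C4 is the one new bond, C1-C9 drops to a single bond, and in the product C9 carries the unpaired electron.

The forecaster expected that electron to spread into the thiophene ring through C2. The forecaster reasoned that the new radical should be well stabilised. It expected a clearly exothermic step, with a carbon-carbon sigma bond replacing a pi bond. The forecaster concluded that the transition state should be early, with a long C1-C4 separation. The forecaster judged that conjugation with the ring should lower the barrier relative to a simple alkene. The amine side chain and its bicyclic group were thought to be too remote from C1 to have much direct effect. The forecaster reasoned that the two methyl groups on C4 would make the radical more nucleophilic but would also stabilise it, so that its addition should not be especially fast. The forecaster pictured a weak attraction between the two partners, and it expected that attraction to add to the apparent barrier.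

Now the calculation. OrbMol v2 (a neural network potential) yielded the structures and energies. Barriers count from the complex of the two partners, in gas-phase electronic energy.

The computation finds a barrier of 5.5 kcal/mol. The blind guess of 7.0 kcal/mol for the barrier lay 1.5 kcal/mol too high. The step as a whole comes with a reaction energy of -30.9 kcal/mol, between the path's two minima. Just one starting conformer and arrangement of the partners was followed.

Next, the geometry. The vinyl bond shows C1-C9 measuring 1.33 Å in the path's first minimum, C1-C9 at 1.35 Å at the saddle and C1-C9 at 1.49 Å at the path's product end. On the ring side the optimised structures have a C9-C2 length of 1.47 Å at the path's start, C9-C2 at 1.45 Å at the saddle and C9-C2 at 1.40 Å at the product end. The new bond comes in with C1-C4 at 1.54 Å at the path's end, and the saddle point has C1-C4 of length 2.33 Å at the saddle point. The forecast of 2.32 Å for C1-C4 was 0.01 Å too short. The potential was built to copy ωB97M-V/def2-TZVPD.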